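Begin with what the forecaster could see, and what it could not. It saw no number of the calculation. It saw the structures, the bonds that change, the level and the medium, and you get the same drawing: `C[CH:7]1C[C:1](O)=[N:5][C:6]1=O>>C[CH:7]1C[C:1]1(O)[N:5]=[C:6]=O`.

What can you read off this drawing? The reactant is a five-membered ring made of C7, a methylene carbon, C1, N5 and C6. C7 carries the methyl group, C1 carries the hydroxyl group and a double bond to N5, and C6 carries the carbonyl oxygen. The product has a three-membered ring made of C7, the methylene carbon and C1. C1 keeps its hydroxyl group and now also carries the nitrogen of an isocyanate group. So C7-C1 forms and C7-C6 breaks. C6-N5 rises to a double bond, and C1-N5 drops to a single bond. Trace the reacting atoms C7, C1, N5 and C6, and you see that they form a ring of four atoms at the transition state.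

What did the forecaster make of this? The forecaster pictured C7 shifting from C6 across to C1 in one movement. How high should such a step be? The forecaster reasoned that a shift of this kind would be costly. It reasoned that the product, with its three-membered ring, would lie above the reactant. The forecaster thought that building that small ring while breaking a bond to a carbonyl carbon would be the main cost of the barrier. The forecaster thought that the isocyanate group would pay back some of that cost and that it would leave the rest. From these costs the forecaster inferred a figure for the barrier.

And the look of the transition state? The forecaster reasoned that a step ending above its start should have a transition state resembling the product. It expected a late saddle point. The forecaster expected C7 to stand closer to C1 than to C6. The forecaster guessed a length for each of these two bonds.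

Now leave the drawing and turn to the calculation. You need its terms before any energy: barriers are counted from the minimum at the reactant end of the path; unless something else is named they are given in electronic energy, in the gas phase, at ωB97M-V/def2-TZVP//B3LYP-D3(BJ)/def2-SVP.

How high is the step? The calculation gives a barrier of 72.0 kcal/mol in electronic energy above the minimum at the reactant end of the path at ωB97M-V/def2-TZVP//B3LYP-D3(BJ)/def2-SVP in the gas phase. The blind forecast of 55.0 kcal/mol for the barrier in electronic energy above the minimum at the reactant end of the path at ωB97M-V/def2-TZVP//B3LYP-D3(BJ)/def2-SVP in the gas phase lies 17.0 kcal/mol under the calculated value. From one end of the path to the other, you get a 32.4 kcal/mol reaction energy in electronic energy between the minima at the two ends of the path at ωB97M-V/def2-TZVP//B3LYP-D3(BJ)/def2-SVP in the gas phase.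

Next, take the geometry, beginning with the bond that breaks. At the start of the path you find C7-C6 at 1.55 Å at the reactant end of the path, and next comes C7-C6 at 2.10 Å at the transition state. The forecast of 2.10 Å for C7-C6 is exactly the calculated value and counts as a hit.

Now the bond that forms. The optimised saddle point has C7-C1 at 1.89 Å. The forecast of 1.90 Å for C7-C1 is 0.01 Å longer than the calculated value and counts as a hit. The path closes with C7-C1 at 1.52 Å at the product end of the path.

What do the atoms do at the top of the pass? The saddle point has a single imaginary frequency of 616i cm-1. Of the stretching of the two forming and breaking bonds in the imaginary mode, C7-C1 makes up 41%.

Turn now to the electrons. Charges are IAO charges and bond orders are Wiberg bond orders in the IAO basis, at B3LYP-D3(BJ)/def2-SVP. Along the path you meet a charge of -0.16 e on C7 at the reactant end of the path and then a charge of -0.23 e on C7 at the transition state. The carbon that loses C7 shows a charge of 0.43 e on C6 at the reactant end of the path and then a charge of 0.47 e on C6 at the transition state. The carbon that receives it shows a charge of 0.39 e on C1 at the reactant end of the path and then a charge of 0.43 e on C1 at the transition state.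

One question remains: how far has each bond come? The two bonds to the migrating carbon show a C7-C1 bond order of 0.42 and a C7-C6 bond order of 0.34. The two bonds to the nitrogen show a C6-N5 bond order of 1.51 and a C1-N5 bond order of 1.07. C7-C1 has made 45% of its change in bond order. C7-C6 has made 65% of its change in bond order. On average the two forming and breaking bonds stand at 55% of their change in bond order. The blind forecast that the transition state would be late does not hold: the saddle point is central.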